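`Clc1ccc(/[CH:3]=[S+:9]/[O-:4])cc1.C[C:7]#[C:8]C(F)(F)F`

A chlorophenyl ring and a hydrogen sit on C3, and C3 is doubly bonded to S9, which carries O4. On the other molecule a methyl group sits on C7 and a trifluoromethyl group sits on C8, with a triple bond between C7 and C8. I write the step down as drawn: `Clc1ccc(/[CH:3]=[S+:9]/[O-:4])cc1.C[C:7]#[C:8]C(F)(F)F>>C[C:7]1=[C:8](C(F)(F)F)[O:4][S:9][C@@H:3]1c1ccc(Cl)cc1`. I read the changes off the two sides. C3-C7 forms. O4-C8 forms. C3-S9 drops to a single bond. C7-C8 is drawn triple on the left and double on the right. The new ring holds five atoms: C3, C7, C8, O4 and S9. As drawn, from left to right, this step is a 1,3-dipolar cycloaddition of a sulfine (a thiocarbonyl oxide) to an alkyne.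

How high should the climb be? The forecaster reasoned that alkynes were poorer partners than alkenes because bending them cost more. The forecaster judged the sulfine to be a relatively stable dipole of no special reactivity. The chlorophenyl ring should stabilise the dipole and raise the barrier. The forecaster guessed its barrier from these points.

And how much should the step release? The forecaster reasoned that trading a triple bond and a dipole for two single bonds and a ring double bond should pay strongly. It expected the weak sulfur-oxygen single bond to give part of that back. The lost conjugation between sulfine and aryl ring should cost more of the gain. The forecaster concluded that the step should run clearly downhill, with less gain than a comparable all-carbon case.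

Now I need numbers, and I fix what they mean. What follows is electronic energy at ωB97M-V/def2-TZVP on geometries from B3LYP-D3(BJ)/def2-SVP in the gas phase wherever nothing else is named, with each barrier counted from the separated molecules. I ask for the saddle point, and the calculation gives a 19.1 kcal/mol barrier in electronic energy above the separated molecules at ωB97M-V/def2-TZVP//B3LYP-D3(BJ)/def2-SVP in the gas phase. The blind forecast of 21.0 kcal/mol for the barrier in electronic energy above the separated molecules at ωB97M-V/def2-TZVP//B3LYP-D3(BJ)/def2-SVP in the gas phase lies 1.9 kcal/mol over the calculated value and counts as a hit.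

I keep the geometries and vary the level, and the barrier in electronic energy above the separated molecules in the gas phase, always with the saddle point and the minima on both sides as optimised at B3LYP-D3(BJ)/def2-SVP, comes to 9.7 kcal/mol at B3LYP-D3(BJ)/def2-SVP, 9.8 kcal/mol at B3LYP-D3(BJ)/6-31G(d), 17.8 kcal/mol at B3LYP-D3(BJ)/def2-TZVP, 9.2 kcal/mol at PBE0-D3(BJ)/def2-SVP and 19.1 kcal/mol at ωB97M-V/def2-TZVP. I take the shifts one by one. Going from B3LYP-D3(BJ)/def2-SVP to B3LYP-D3(BJ)/6-31G(d)//B3LYP-D3(BJ)/def2-SVP, in electronic energy in the gas phase, moves the barrier, counted from the separated molecules, by 0.1 kcal/mol, which counts as about the same. Then going from B3LYP-D3(BJ)/def2-SVP to PBE0-D3(BJ)/def2-SVP//B3LYP-D3(BJ)/def2-SVP, in electronic energy in the gas phase, moves the barrier, counted from the separated molecules, by 0.5 kcal/mol, which counts as about the same. And going from B3LYP-D3(BJ)/def2-SVP to B3LYP-D3(BJ)/def2-TZVP//B3LYP-D3(BJ)/def2-SVP, in electronic energy in the gas phase, raises the barrier, counted from the separated molecules, by 8.1 kcal/mol.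

Where does the step lead? The path ends with a -46.2 kcal/mol reaction energy in electronic energy between the minima at the two ends of the path at ωB97M-V/def2-TZVP//B3LYP-D3(BJ)/def2-SVP in the gas phase. I also note a -52.4 kcal/mol reaction energy in electronic energy between the minima at the two ends of the path at B3LYP-D3(BJ)/def2-SVP in the gas phase. I add a -51.1 kcal/mol reaction energy in electronic energy between the separate, relaxed molecules of the two sides at ωB97M-V/def2-TZVP//B3LYP-D3(BJ)/def2-SVP in the gas phase. The blind forecast of -36.0 kcal/mol for the reaction energy in electronic energy between the separate, relaxed molecules of the two sides at ωB97M-V/def2-TZVP//B3LYP-D3(BJ)/def2-SVP in the gas phase lies 15.1 kcal/mol over the calculated value.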